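`COc1ccccc1[C:3]1=[C:9](C)[CH2:8][S@:2](=O)[O:6][CH2:1]1>>COc1ccccc1[C:3]([C:9](C)=[CH2:8])=[CH2:1].O=[S:2]=[O:6]`

`C[C:9]1=[C:3](c2ccc(C(F)(F)F)cc2)[CH2:1][O:6][S@@:2](=O)[CH2:8]1>>C[C:9]([C:3](c1ccc(C(F)(F)F)cc1)=[CH2:1])=[CH2:8].O=[S:2]=[O:6]`

Taken from left to right as drawn, the one reaction is a retro-hetero-Diels-Alder loss of sulfur dioxide from a sultine to a diene and so is the other.

The two structures differ in one group: the aryl group on C3 is 2-methoxyphenyl in the 2-methoxyphenyl member and 4-(trifluoromethyl)phenyl in the 4-(trifluoromethyl)phenyl member. The left-hand side of each reaction is one molecule, a six-membered ring whose atoms run C1, C3, C9, C8, S2, O6 and back to C1, with a double bond at C3-C9 and a further oxygen on S2. The right-hand side is two molecules: an open-chain diene with C1 and C8 as its methylene ends, and sulfur dioxide, which holds S2 and O6. C8-S2 and C1-O6 break, and the ring opens. C3-C1 and C8-C9 each rise to a double bond, C9-C3 drops to a single bond, and O6-S2 rises to a double bond. The aryl group stands on C3 on both sides, an atom whose bonds change; on the left-hand side, C3 is also next to C1, which loses its bond to O6. In the aryl ring of the 2-methoxyphenyl member, the methoxy group stands on the carbon adjacent to the one bonded to C3. In that of the 4-(trifluoromethyl)phenyl member, the trifluoromethyl group stands on the carbon opposite it, further off.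

Neither kind of energy has structures of its own: structures and harmonic frequencies are those of B3LYP-D3(BJ)/def2-SVP; a reaction energy is, for both members, the difference between the separate, relaxed molecules of the two sides, left-hand side subtracted from right-hand side; what is compared throughout is the reaction energy at B3LYP-D3(BJ)/def2-SVP in the gas phase; reaction energies are ranked with their signs, the more negative being the lower, and not ranked at 1.0 kcal/mol or less apart; each free energy is that of ideal gases at 1 atm and 298.15 K; one molecule ends as two in both reactions: translation and rotation are gained at the cost of vibration, a gain of entropy that the free energy counts and the electronic energy does not.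

Taken in electronic energy, the reaction energy is 18.4 kcal/mol in the 2-methoxyphenyl member's case and 16.6 kcal/mol in the 4-(trifluoromethyl)phenyl member's: the 4-(trifluoromethyl)phenyl member is lower in reaction energy by 1.8 kcal/mol.

In free energy the reaction energy of the 2-methoxyphenyl member is 2.2 kcal/mol and that of the 4-(trifluoromethyl)phenyl member 1.1 kcal/mol, so that the 4-(trifluoromethyl)phenyl member lies 1.1 kcal/mol lower.

The 4-(trifluoromethyl)phenyl member's reaction energy less the 2-methoxyphenyl member's equals the energy of an exchange on paper, in which the 4-(trifluoromethyl)phenyl member's reaction runs forwards and the 2-methoxyphenyl member's backwards.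

On going from electronic energy to free energy the reaction energy of the 2-methoxyphenyl member shifts by -16.2 kcal/mol, the one of the 4-(trifluoromethyl)phenyl member by -15.5 kcal/mol: the difference goes from -1.8 kcal/mol to -1.1 kcal/mol, a change of 0.7 kcal/mol.

For this class the count runs over 240 pairs, which draw on 221 reactions: the median shift of a reaction energy is 16.3 kcal/mol in size, the median change of a difference 0.4 kcal/mol; eight in ten differences change by 0.7 kcal/mol or less; a lower member can be named in electronic energy in 132 pairs: in free energy the same member is lower in 121, the other in none, and the call is too close in 11; this pair is part of that count.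

Given a further pair from this class, take the difference as it stands in electronic energy and use that value in free energy: eight pairs out of ten stay within 0.7 kcal/mol; of the 132 ranked pairs the ranking survives in 121; for a single reaction energy the median shift is 16.3 kcal/mol, two times the difference's 0.4 kcal/mol or more; the accuracy of the harmonic treatment is not what these counts test.

This pair: a change of 0.7 kcal/mol in the difference, within the 0.7 kcal/mol that covers eight pairs in ten; the 4-(trifluoromethyl)phenyl member stays the lower member, in electronic energy and in free energy.

How often such an estimate holds was counted on some computed cases of the class; for further cases it may hold less often.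

A basis as small as def2-SVP describes oxidised sulfur poorly. The electronic reaction energies are better taken from ωB97M-V/def2-TZVP, which on the same geometries gives +11.7 kcal/mol for the 2-methoxyphenyl member and +10.2 kcal/mol for the 4-(trifluoromethyl)phenyl member. In free energy that makes -4.5 kcal/mol for the 2-methoxyphenyl member and -5.3 kcal/mol for the 4-(trifluoromethyl)phenyl member, which is downhill, not uphill.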